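`COC(=O)[C:5]1=[C:3](OC(F)(F)F)[C@@H:6]2[CH:8]=[CH:1][C@H:2]1[CH2:9][CH2:7]2`

The bonds at stake are C6-C7 and C2-C9, in the step `COC(=O)[C:5]1=[C:3](OC(F)(F)F)[C@@H:6]2[CH:8]=[CH:1][C@H:2]1[CH2:9][CH2:7]2>>COC(=O)[c:5]1[c:3](OC(F)(F)F)[cH:6][cH:8][cH:1][cH:2]1.[CH2:9]=[CH2:7]`. The step drawn here, read from left to right, is a retro-Diels-Alder loss of an alkene from a bicyclooctadiene to an arene. The reactant is a bicyclic diene in which three two-carbon bridges span the bridgehead carbons C6 and C2: C3-C5 and C1-C8 are drawn as double bonds, and C7-C9 as a single bond between two methylene carbons. Two molecules stand on the product side. One is ethene, made up of C7 and C9. The other is methyl benzoate with a trifluoromethoxy group on the ring carbon next to the ester-bearing one, and its six-membered ring consists of C2, C5, C3, C6, C8 and C1. C6-C7 and C2-C9 break, and no pair of atoms unbonded in the reactant is bonded on the product side. C7-C9 rises to a double bond. The ring bonds C6-C3, C6-C8, C5-C2 and C2-C1, drawn single in the reactant, gain double-bond character, while C3-C5 and C1-C8 become bonds of the arene ring. The ester group stands on C5 and the trifluoromethoxy group on C3. C2-C9 breaks at the bridgehead attached to the ester-bearing carbon, C6-C7 at the bridgehead attached to the carbon with the trifluoromethoxy group. Each bridgehead carries one hydrogen, as do C1 and C8. Each reaction energy is the difference between the separate, relaxed molecules of the two sides: what the product side has, less what the reactant side has; the level is B3LYP-D3(BJ)/def2-SVP in the gas phase, for geometries and harmonic frequencies too; in this class one molecule becomes two. This step has an electronic reaction energy of 0.9 kcal/mol; with zero-point energy it stands at -3.8 kcal/mol: a correction of -4.7 kcal/mol. Every vibration keeps some energy even at absolute zero, its zero-point energy; two molecules made from one have fewer vibrations together than the one had. Over all 8,144 computed steps in which one molecule becomes two, whatever their class, none larger than 24 non-hydrogen atoms, the correction has a median of -3.8 kcal/mol, and four in five lie between -5.0 kcal/mol and -2.4 kcal/mol; without a class to go by, the estimate is the electronic reaction energy less 3.8 kcal/mol, give or take 1.4 kcal/mol. Counting this class alone, 149 steps give a median correction of -4.4 kcal/mol, four in five between -4.9 kcal/mol and -3.6 kcal/mol; this step's own correction lies inside that range. For a further step of the class: take 4.4 kcal/mol off its electronic reaction energy to obtain the one with zero-point energy; margin 0.8 kcal/mol (how far that range reaches from its median); the two margins come from how far the corrections scatter; the error of the level itself is in neither. This step by the coarser rule: -2.9 kcal/mol, against -3.8 kcal/mol from the calculation, a gap of 0.9 kcal/mol, inside that rule's margin of 1.4 kcal/mol. By the class's median, 0.9 kcal/mol less 4.4 kcal/mol, the estimate for this step is -3.5 kcal/mol: a gap of 0.3 kcal/mol to the computed -3.8 kcal/mol, inside the class's margin of 0.8 kcal/mol; on this step the class's rule is the closer of the two.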